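Student: When people quote "the barrier" for this step, which number do they mean?

Tutor: Let us start with the drawing: `C1C[N+:9]([O-:8])=[CH:7]C1.C[C:6](C)=[CH:4]OC(F)(F)F>>C[C:6]1(C)[O:8][N:9]2CCC[C@@H:7]2[C@H:4]1OC(F)(F)F`. The left-hand molecule is a five-membered ring. In it, N9 carries O8 and is double-bonded to C7, and C7 bears one hydrogen. In the other molecule, C6 carries two methyl groups and is double-bonded to C4, which bears one hydrogen and the trifluoromethoxy group. As drawn, from left to right, this step is a 1,3-dipolar cycloaddition of a nitrone to an alkene. Across the arrow, C7-C4 forms and O8-C6 forms, and C7-N9 drops to a single bond and C4-C6 drops to a single bond. The new ring holds O8, N9, C7, C4 and C6, with both methyl groups on C6 and the trifluoromethoxy group on C4. The saddle point between the two ends has a ring of five reacting atoms and is exo, with the trifluoromethoxy group as the reference group.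

So what is open? How high does that saddle point stand? From where is its height counted? And what becomes of the height when the structures stay and the method of computing energies changes?

For what comes, unless the sentence names something else, read every energy as electronic energy at ωB97M-V/def2-TZVP on geometries from B3LYP-D3(BJ)/def2-SVP in the gas phase and every barrier as measured from the separated molecules. The saddle point then has a barrier of 13.1 kcal/mol in electronic energy above the separated molecules at ωB97M-V/def2-TZVP//B3LYP-D3(BJ)/def2-SVP in the gas phase.

Now the starting point of the count. The two molecules can also sit side by side in a complex at the reactant end of the path, and that minimum is a starting point of its own. The same saddle point also carries a barrier of 22.0 kcal/mol in electronic energy above the complex of the two partners at ωB97M-V/def2-TZVP//B3LYP-D3(BJ)/def2-SVP in the gas phase. How far apart do the two zeros lie? Counted from the complex of the two partners the barrier in electronic energy at B3LYP-D3(BJ)/def2-SVP in the gas phase is 12.1 kcal/mol higher than counted from the separated molecules. One caution: in a basis of this size each partner borrows the other's basis functions once the two are close, which lowers the complex and the transition state by a few kcal/mol against the separated molecules (basis-set superposition).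

Now turn to the method, with the geometries left alone. Keeping the structures of the saddle point and of the minima on both sides as B3LYP-D3(BJ)/def2-SVP gave them, the barrier in electronic energy above the separated molecules in the gas phase is 8.2 kcal/mol at B3LYP-D3(BJ)/def2-SVP, 15.0 kcal/mol at M06-2X/def2-TZVP, 7.4 kcal/mol at PBE0-D3(BJ)/def2-SVP and 13.1 kcal/mol at ωB97M-V/def2-TZVP. Two of these values can be held against the method that supplied the geometries. From B3LYP-D3(BJ)/def2-SVP to M06-2X/def2-TZVP//B3LYP-D3(BJ)/def2-SVP the barrier, counted from the separated molecules, rises by 6.8 kcal/mol; both barriers are in electronic energy in the gas phase. From B3LYP-D3(BJ)/def2-SVP to PBE0-D3(BJ)/def2-SVP//B3LYP-D3(BJ)/def2-SVP the barrier, counted from the separated molecules, moves by 0.8 kcal/mol: the two values count as about the same; both barriers are in electronic energy in the gas phase.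

Finally, where does the step lead? The path has a reaction energy that comes to -15.9 kcal/mol in electronic energy between the minima at the two ends of the path at B3LYP-D3(BJ)/def2-SVP in the gas phase. The step shows a reaction energy that comes to -23.6 kcal/mol in electronic energy between the minima at the two ends of the path at ωB97M-V/def2-TZVP//B3LYP-D3(BJ)/def2-SVP in the gas phase.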